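How high is the barrier of this step, and which of the numbers quoted for it is "the barrier"?

Begin with the drawing: `FC(F)(F)/[C:8]([CH:6]=[CH2:7])=[CH:9]\CCC/[CH:5]=[CH:3]/F>>FC(F)(F)[C:8]1=[CH:6][CH2:7][C@H:3](F)[C@H:5]2CCC[C@@H:9]12`. C8 carries the trifluoromethyl group and stands between C6 and C9. C7 is a methylene end. C3 carries the fluorine, and its partner C5 is tied to C9 by a tether of three methylene carbons. C7-C3 and C9-C5 form. C6-C8 rises to a double bond, while C7-C6, C8-C9 and C3-C5 each drop to a single bond. The product as drawn holds a six-membered ring fused to a five-membered ring.

The step drawn here, read from left to right, is an intramolecular Diels-Alder reaction.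

From the structures one would expect the trifluoromethyl group to make the diene a poorer donor toward the dienophile. The forecaster reasoned that a lone fluorine should do little to activate the dienophile. It expected a barrier somewhat above that of a simple unsubstituted analogue with this tether. The forecaster also thought that the short tether should enforce proximity. For the energy released, trading two pi bonds for two sigma bonds should be strongly downhill. The forecaster judged that the fused five-membered ring and the move of fluorine to a saturated carbon should each cost a little.

Now to the calculation. For everything below, unless the sentence names something else, read every energy as electronic energy at ωB97M-V/def2-TZVP on geometries from B3LYP-D3(BJ)/def2-SVP in the gas phase and every barrier as measured from the reactant at its lowest located minimum. Start from the bare electronic energy, where the calculation gives a 26.9 kcal/mol barrier above the reactant at its lowest located minimum, in electronic energy at ωB97M-V/def2-TZVP//B3LYP-D3(BJ)/def2-SVP in the gas phase. The blind forecast of 27.0 kcal/mol for the barrier in electronic energy above the reactant at its lowest located minimum at ωB97M-V/def2-TZVP//B3LYP-D3(BJ)/def2-SVP in the gas phase came out 0.1 kcal/mol too high, which counts as a hit.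

Now climb the ladder of energies. Its first rung holds a 27.5 kcal/mol barrier above the reactant at its lowest located minimum, in electronic energy with zero-point energy at ωB97M-V/def2-TZVP//B3LYP-D3(BJ)/def2-SVP in the gas phase. Then comes a 26.2 kcal/mol barrier above the reactant at its lowest located minimum, in enthalpy at ωB97M-V/def2-TZVP//B3LYP-D3(BJ)/def2-SVP in the gas phase. Free energy enters with a 29.9 kcal/mol barrier above the reactant at its lowest located minimum, in free energy (harmonic, 1 atm) at ωB97M-V/def2-TZVP//B3LYP-D3(BJ)/def2-SVP in the gas phase. A separate treatment of the low modes brings a 29.0 kcal/mol barrier above the reactant at its lowest located minimum, in free energy (low modes after Grimme, 1 atm) at ωB97M-V/def2-TZVP//B3LYP-D3(BJ)/def2-SVP in the gas phase.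

A standard state is the reference pressure or concentration to which a free energy refers. On the molar scale the ladder holds a 29.9 kcal/mol barrier above the reactant at its lowest located minimum, in free energy (harmonic, 1 M) at ωB97M-V/def2-TZVP//B3LYP-D3(BJ)/def2-SVP in the gas phase. Beside it stands a 29.0 kcal/mol barrier above the reactant at its lowest located minimum, in free energy (low modes after Grimme, 1 M) at ωB97M-V/def2-TZVP//B3LYP-D3(BJ)/def2-SVP in the gas phase.

Where does the count start? The minimum at the reactant end of the path is a starting point of its own. Counted from there, the climb is a 26.9 kcal/mol barrier above the minimum at the reactant end of the path, in electronic energy at ωB97M-V/def2-TZVP//B3LYP-D3(BJ)/def2-SVP in the gas phase.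

Last, where does the step lead? The path has a -36.3 kcal/mol reaction energy between the minima at the two ends of the path, in electronic energy at B3LYP-D3(BJ)/def2-SVP in the gas phase. It also has a -40.9 kcal/mol reaction energy between the minima at the two ends of the path, in electronic energy at ωB97M-V/def2-TZVP//B3LYP-D3(BJ)/def2-SVP in the gas phase. The step shows a -46.5 kcal/mol reaction energy between the reactant and the product, each at its lowest located minimum, in electronic energy at ωB97M-V/def2-TZVP//B3LYP-D3(BJ)/def2-SVP in the gas phase. The blind forecast of -33.0 kcal/mol for the reaction energy in electronic energy between the reactant and the product, each at its lowest located minimum at ωB97M-V/def2-TZVP//B3LYP-D3(BJ)/def2-SVP in the gas phase came out 13.5 kcal/mol too high.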